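The step to consider is `[C@@]1(O)(C=Cc2c(c(OC[CH:6]=[CH2:4])[c:5]c3c2oc(c3)-c2cc(cc(c2)O)O)OC1)C>>[c:5]12[C@H:6](COc1c1c(C=C[C@@](O)(C)CO1)c1c2cc(-c2cc(O)cc(O)c2)o1)[CH2:4]`. In the reactant, C5 is a ring carbon drawn with an unpaired electron and without hydrogen. It is flanked by the ring carbon that bears the allyl ether oxygen and by a ring-fusion carbon of the furan ring. The allyl arm runs from that oxygen through a methylene group to C6, which carries a double bond to the terminal carbon C4. One bond forms, C6-C5, and C4-C6 drops to a single bond; in the product the unpaired electron is drawn on C4. As drawn, the step is an attack of an aryl radical on an allyl group that makes a five-membered ring.

The forecaster reasoned that the aryl radical would be very reactive, with its unpaired electron in an in-plane orbital. The forecaster expected the exchange of a carbon-carbon pi bond for a much stronger sigma bond to make the step strongly exothermic. It reasoned that the short tether would force the allyl arm to twist for in-plane attack, and that this twist should be the main cost. The forecaster expected an early transition state with a long forming bond.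

How far apart are C6 and C5 at the saddle? The computed structure has C6-C5 of length 2.32 Å in the transition structure, with C4-C6 at 1.34 Å at the saddle. The guess of 2.30 Å for C6-C5 was 0.02 Å too short. For comparison, the reactant has C4-C6 of length 1.32 Å at the path's start. The product has a C6-C5 separation of 1.52 Å at the path's end, with a C4-C6 length of 1.48 Å at the product end.

What remains is the energy of the step. Both energies and geometries were obtained with OrbMol v2, a neural network potential. The measure is gas-phase electronic energy, from the reactant-side minimum. The computation returns a barrier of 2.0 kcal/mol. The blind forecast of 5.0 kcal/mol for the barrier turned out 3.0 kcal/mol too high. For the step as a whole, the computed result is a reaction energy that comes to -33.8 kcal/mol between the minima at either end. The path was followed from a single starting conformer. The potential approximates ωB97M-V in def2-TZVPD.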